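`[H]/N=[C:6](/C)[CH2:1][C@@H:9](N)[OH:5]`

The bonds that change lie in a ring of four atoms: C1, C6, O5 and C9. In the reactant `[H]/N=[C:6](/C)[CH2:1][C@@H:9](N)[OH:5]` three sides of this ring are bonds, namely C6 to C1, C1 to C9 and C9 to O5. The fourth side, from O5 to C6, is open.

What has to happen to reach `[CH2:1]=[CH:9]N` and `[H]/N=[C:6](/C)[OH:5]`? C6-O5 forms. C1-C6 breaks, and C9-O5 breaks. C9-C1 rises to a double bond. The hydroxyl group keeps its hydrogen and changes its carbon partner, from C9 to C6.

What sits on the reacting atoms? C6 is the imine carbon and carries a methyl group besides its nitrogen. C9 carries an amino group next to the hydroxyl group. C1 is a methylene group between the two.

How do the three sides of the ring stand at the saddle point? The calculation gives lengths of 1.70 Å for C6-O5 and 1.67 Å for C1-C6 and 2.19 Å for C9-O5 at the transition state.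

What do these distances mean in terms of bonding? For that a measure is needed: the charges are IAO charges and the bond orders are of Wiberg's kind, in the IAO basis, at B3LYP-D3(BJ)/def2-SVP on the data set's geometries. On the bond from the hydroxyl oxygen to its old carbon, C9-O5 has made 78% of its change in bond order at the transition state. On the new bond to the imine carbon, C6-O5 has made 53% of its change in bond order. On the carbon-carbon bond, C1-C6 has made 24% of its change in bond order.

How do the two breaking bonds compare? C9-O5 is further along than C1-C6 at the transition state, and the bond order of C9-O5 at the transition state, 0.20, is smaller than that of C1-C6, 0.76. The new bond can be set beside the carbon-carbon bond as well: at the transition state, C1-C6 is less advanced than C6-O5.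

What is the bond order of the fourth side of the ring at the saddle point? The calculation gives C9-C1 with a bond order of 1.14 at the transition state.

Where does the charge sit on the oxygen and on its old carbon at the saddle point? The calculation finds O5 with a charge of -0.68 e and C9 with a charge of 0.15 e.

Does the saddle point look like the reactant or like the products? By the calculated bond orders, on average the three forming and breaking bonds stand at 52% of their change in bond order at the transition state, and the transition state is central.

Next come the energies, and a word on how they are counted: energies are given in electronic energy at B3LYP-D3/TZVP in the gas phase, unless something else is named, and a barrier is counted from the reactant as the data set optimised it on its own. The energies are the RGD1 data set's own, at B3LYP-D3/TZVP; the set assigned the saddle point to this reaction with a trained classifier and reports no path followed from it at a DFT level; bond orders and charges are ours, at B3LYP-D3(BJ)/def2-SVP on the data set's geometries.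

How high is the climb for a ring of four atoms like this one? The calculation gives a barrier of 60.0 kcal/mol in electronic energy at B3LYP-D3/TZVP in the gas phase (above the reactant as the data set optimised it on its own).

How do the two sides compare? The calculation gives a reaction energy of 8.3 kcal/mol in electronic energy at B3LYP-D3/TZVP in the gas phase (between the molecules of the two sides, each as the data set optimised it on its own).

And the way back, in which the two products join again? For that the calculation gives a reverse barrier of 51.7 kcal/mol in electronic energy at B3LYP-D3/TZVP in the gas phase (above the separate products, each as the data set optimised it on its own).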